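Put yourself in the forecaster's place. What could it see? It had the structures and the list of bonds that change, and you have the same in front of you now. What could it not see? It had no number from any calculation.

Here is the reaction, with labels on the reacting atoms: `c1c(-c2nc(n(c2-c2ccncc2)C)[C:2]#[CH:4])ccc(F)c1.c1cc(ccc1C[N:8]=[N+:5]=[N-:6])F>>c1(ccncc1)-c1n(c(nc1-c1ccc(cc1)F)-[c:2]1[n:6][n:5][n:8](Cc2ccc(F)cc2)[cH:4]1)C`. The drawing shows a cycloaddition of an azide to a terminal alkyne that gives the 1,4-triazole.

What can you read off the drawing? The substrate has an imidazole ring that bears a methyl group on nitrogen, a fluorophenyl group and a pyridyl group. Its alkyne hangs on that ring through C2, and C4 is the terminal carbon with the hydrogen. In the fluorobenzyl azide, N8 carries the benzyl group, N5 is the middle nitrogen and N6 is the terminal one. Two bonds form, C4-N8 and C2-N6, and the product holds a new five-membered ring.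

Now follow the forecaster. It reasoned that the barrier would come mostly from distorting the two partners. The azide would have to bend strongly, and the alkyne would have to bend away from linearity. The forecaster judged that neither partner was strongly activated. The imidazole ring should lower the barrier only slightly. The fluorobenzyl group should act as an ordinary alkyl group. The forecaster expected dispersion contact between the large aromatic frameworks to offset part of the distortion cost.

Which forming bond should be the shorter one? The forecaster reasoned that N6 carried no substituent and could approach closely. N8 should be kept back by its benzyl group and by the bending needed at that end of the azide. The forecaster expected C2-N6 to be the shorter bond and C4-N8 the longer.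

Now open the calculation. Both geometries and energies were produced by OrbMol v2 (a neural network potential). The potential was built to copy ωB97M-V with def2-TZVPD. Geometries and energies both carry a correction from a small network trained on related steps at the potential's target DFT level. Gas-phase electronic energy is meant, counted from the separated molecules.

Take the two sides of the reaction: this step has a reaction energy of -78.4 kcal/mol between the separate, relaxed molecules of both sides. And how high is the climb? The computation shows a 17.0 kcal/mol barrier. The blind guess of 17.0 kcal/mol for the barrier proved right to the printed digit. One initial conformer underlies the barrier.

Next, look at the bonds themselves. GFN2-xTB yielded charges and Wiberg bond orders. What about the bonds whose order goes down? The computed structure shows a bond order of 2.52 for C4-C2 at the saddle, a bond order of 1.44 for N8-N5 and a bond order of 2.12 for N5-N6. The two new bonds carry a bond order of 0.29 for C4-N8 and a bond order of 0.23 for C2-N6.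

What do those new bonds measure in the product? There you find C4-N8 measuring 1.34 Å at the product end of the path and C2-N6 at 1.36 Å at the product end.

And at the transition state itself? The optimised structure shows C4-N8 of length 2.06 Å in the transition structure. The forecast of 2.21 Å for C4-N8 was 0.15 Å too long. The other forming bond shows C2-N6 measuring 2.24 Å at the saddle. The forecast of 2.12 Å for C2-N6 proved 0.12 Å too short.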